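`CN(C)C(=O)[N-:4]/[N+:3](C)=[N:6]/C.[CH:9]#[CH:5]>>CN(C)C(=O)[N:4]1[N:3](C)[N:6](C)[CH:9]=[CH:5]1`

`C/[N:6]=[N+:3](\C)[N-:4]C(=O)C(F)(F)F.[CH:9]#[CH:5]>>C[N:6]1[N:3](C)[N:4](C(=O)C(F)(F)F)[CH:5]=[CH:9]1`

The two reactions drawn here belong to one class: read from left to right, each is a 1,3-dipolar cycloaddition of an azimine to an alkyne.

The dimethylcarbamoyl member and the trifluoroacetyl member share one reacting core and one partner. The partner is acetylene: C9 and C5 joined by a triple bond, with one hydrogen on each carbon. The core is a chain of three nitrogens. N6 carries a methyl group and is double-bonded to N3; N3 carries a methyl group and a formal positive charge; N4, single-bonded to N3, carries a formal negative charge. In both reactions N6-C9 forms and N4-C5 forms, in the same step, so the two ends of the chain close onto the two carbons of the alkyne. N6-N3 drops to a single bond, and C9-C5 goes from a triple bond to a double bond. No bond breaks as drawn. The one group that is changed sits directly on N4, an atom that gains a bond: in the dimethylcarbamoyl member N4 carries a carbonyl with a dimethylamino group on it, in the trifluoroacetyl member a carbonyl with a trifluoromethyl group on it. Each product is a neutral five-membered ring, N4, N3, N6, C9 and C5 in turn, with a methyl group on N3 and on N6, the changed group on N4, and a C9-C5 double bond.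

Gaps of 1.0 kcal/mol or less are left uncalled; each structure is the one optimised at B3LYP-D3(BJ)/def2-SVP, whatever the level of its energy; a barrier means, for both members, the height above the separated molecules; all barriers here are electronic energies in the gas phase.

At B3LYP-D3(BJ)/def2-SVP, the dimethylcarbamoyl member has a barrier of 9.7 kcal/mol and the trifluoroacetyl member one of 6.5 kcal/mol, a gap of 3.2 kcal/mol with the trifluoroacetyl member as the lower.

The dimethylcarbamoyl member's barrier stands at 14.0 kcal/mol and the trifluoroacetyl member's at 11.6 kcal/mol at B3LYP-D3(BJ)/def2-TZVP; the trifluoroacetyl member's is the lower by 2.4 kcal/mol.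

With the change of level the dimethylcarbamoyl member's barrier moves by +4.3 kcal/mol and the trifluoroacetyl member's by +5.1 kcal/mol; with its sign, as the trifluoroacetyl member's barrier less the dimethylcarbamoyl member's, the gap reads -3.2 kcal/mol and then -2.4 kcal/mol: a move of 0.8 kcal/mol.

Taking the counted pairs of the class together, 532 pairs of 359 reactions, barriers move by 5.1 kcal/mol in the median, gaps by 0.6 kcal/mol, each taken without its sign; in eight of ten pairs the gap moves by 1.4 kcal/mol at most; among the 355 pairs with a called gap at B3LYP-D3(BJ)/def2-SVP the order is the same at B3LYP-D3(BJ)/def2-TZVP for 311, the other way round for none and too close to call for 44; this pair is one of those counted.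

With a further pair of the class in view, the gap at B3LYP-D3(BJ)/def2-TZVP is estimated as the gap at B3LYP-D3(BJ)/def2-SVP, plus or minus 1.4 kcal/mol in eight cases of ten; a single barrier is another matter: its median move, 5.1 kcal/mol, is at least twice the gap's, 0.6 kcal/mol; none of these numbers says how accurate either level is.

Worked on this pair: a move of 0.8 kcal/mol, within the allowance of 1.4 kcal/mol; the pair's order holds: the trifluoroacetyl member has the lower barrier at B3LYP-D3(BJ)/def2-SVP and at B3LYP-D3(BJ)/def2-TZVP.

How often such an estimate holds was counted on some computed cases of the class; for further cases it may hold less often.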